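`N#C[C:5]#[N+:2][O-:7].COC(=O)[CH:8]=[C:9](C)C>>COC(=O)[C@@H:8]1[O:7][N:2]=[C:5](C#N)[C:9]1(C)C`

`N#C[C:5]#[N+:2][O-:7].C[C:9](C)=[CH:8]C=O>>C[C:9]1(C)[C:5](C#N)=[N:2][O:7][C@H:8]1C=O`

One class holds both reactions shown: taken from left to right as drawn, either one is a 1,3-dipolar cycloaddition of a nitrile oxide to an alkene.

Both reactions start from one and the same left-hand molecule, the nitrile oxide `N#C[C:5]#[N+:2][O-:7]`, in which C5 bears a cyano group and is bonded to N2, and N2 to O7, with a formal positive charge on N2 and a formal negative charge on O7. Its partner on the left-hand side is an alkene with a double bond C9-C8: C9 carries two methyl groups, C8 one hydrogen and one further group. In the methoxycarbonyl member that alkene is `COC(=O)[CH:8]=[C:9](C)C`, in the formyl member `C[C:9](C)=[CH:8]C=O`. The right-hand side of each reaction is one molecule, `COC(=O)[C@@H:8]1[O:7][N:2]=[C:5](C#N)[C:9]1(C)C` for the methoxycarbonyl member and `C[C:9]1(C)[C:5](C#N)=[N:2][O:7][C@H:8]1C=O` for the formyl member, with a ring of five atoms: C5, N2, O7, C8 and C9. The right-hand side has two bonds that the left-hand side lacks: C5-C9 forms and O7-C8 forms. C9-C8 drops to a single bond, C5-N2 is drawn triple on the left and double on the right, and the two formal charges are gone. The one group that is changed, methoxycarbonyl in one member and formyl in the other, sits on C8 on both sides, directly on an atom whose bonds change.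

The reaction energies compared are electronic ones, for the gas phase; the structures of reactants and products were optimised once, at B3LYP-D3(BJ)/def2-SVP, and both levels use them; lower means more negative or less positive, and a lower member is named only where the two differ by more than 1.0 kcal/mol; one definition serves both members: right-hand side less left-hand side, taken between the separate, relaxed molecules of the two sides.

At B3LYP-D3(BJ)/def2-SVP the methoxycarbonyl member shows a reaction energy of -35.7 kcal/mol, the formyl member one of -34.4 kcal/mol; the methoxycarbonyl member's reaction energy is the lower of the two, by 1.3 kcal/mol.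

The methoxycarbonyl member's reaction energy at ωB97M-V/def2-TZVP amounts to -47.6 kcal/mol, the formyl member's to -47.7 kcal/mol; neither is named as the lower, since 0.1 kcal/mol is too close to call.

Subtracting the methoxycarbonyl member's reaction energy from the formyl member's gives the energy of a formal exchange: the formyl member's reaction forwards, the methoxycarbonyl member's backwards.

Between B3LYP-D3(BJ)/def2-SVP and ωB97M-V/def2-TZVP the shifts in reaction energy are -11.9 kcal/mol for the methoxycarbonyl member, -13.3 kcal/mol for the formyl member; the difference reads +1.3 kcal/mol at B3LYP-D3(BJ)/def2-SVP and -0.1 kcal/mol at ωB97M-V/def2-TZVP and so changes by 1.4 kcal/mol.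

The count for this class covers 865 pairs built from 961 reactions: the median shift of a reaction energy is 7.1 kcal/mol in size, the median change of a difference 0.5 kcal/mol; eight in ten differences change by 1.1 kcal/mol or less; 624 pairs can be ranked at B3LYP-D3(BJ)/def2-SVP, and at ωB97M-V/def2-TZVP the ranking is unchanged in 542, reversed in none and lost, as too close, in 82; this pair is part of that count.

Given a further pair from this class, estimate the difference at ωB97M-V/def2-TZVP by the one at B3LYP-D3(BJ)/def2-SVP; eight times out of ten the two lie within 1.1 kcal/mol; the lower member stays the lower in 542 of 624 pairs that can be ranked; the 0.5 kcal/mol of a difference compares with 7.1 kcal/mol for a reaction energy on its own: at least double; the accuracy of either level is not what these counts test.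

Held against that rule, this pair's difference changes by 1.4 kcal/mol, outside the rule's 1.1 kcal/mol; and a ranking is possible at B3LYP-D3(BJ)/def2-SVP (the methoxycarbonyl member lower) but not at ωB97M-V/def2-TZVP.

How often such an estimate holds was counted on some computed cases of the class; for further cases it may hold less often.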